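Two bonds have to break in `C[C@@H]1[C@@H](CO)[C@:8]2(C)[N:7]=[CH:4][C@H:3]1[N:1]=[N:5]2>>C[C@@H]1[C@@H](CO)[C:8](C)=[N:7][CH:4]=[CH:3]1.[N:1]#[N:5]`: C8-N5 and N1-C3. As drawn, from left to right, this step is a retro-Diels-Alder loss of dinitrogen from the bicyclic adduct of an azine and an alkene. The reactant `C[C@@H]1[C@@H](CO)[C@:8]2(C)[N:7]=[CH:4][C@H:3]1[N:1]=[N:5]2` is a bicycle with C8 and C3 as its bridgeheads, joined by three bridges of two atoms each. One bridge is the pair N5 and N1, linked by a double bond; the second is the pair N7 and C4, also linked by a double bond; the third is a pair of saturated ring carbons. C8 carries a methyl group and is bonded to N5, to N7 and to the saturated carbon bearing the hydroxymethyl group. C3 carries one hydrogen and is bonded to N1, to C4 and to the saturated carbon bearing the other methyl group. C4 also carries one hydrogen. N5 and N1 leave as dinitrogen, `[N:1]#[N:5]`, and N5-N1 rises to a triple bond. The other product, `C[C:8]1=[N:7][CH:4]=[CH:3][C@H](C)[C@H]1CO`, is a single six-membered ring holding one nitrogen atom. In that ring C8-N7 rises to a double bond, C3-C4 rises to a double bond and C4-N7 drops to a single bond. No pair of atoms unbonded in the reactant is bonded in the products. One set of geometries, optimised at B3LYP-D3(BJ)/def2-SVP, serves both levels; each reaction energy is taken between the separate, relaxed molecules of the two sides; electronic energies in the gas phase are used throughout. From B3LYP/def2-SVP to B3LYP-D3(BJ)/def2-SVP this step's reaction energy goes from -34.9 kcal/mol to -28.7 kcal/mol; the shift is +6.2 kcal/mol. For this class (538 counted steps), the median shift is +5.4 kcal/mol and eight of ten fall between +4.8 kcal/mol and +5.9 kcal/mol; this step, one of those counted, lies over that span. As to a further step of the class, add 5.4 kcal/mol to its reaction energy at B3LYP/def2-SVP to estimate the one at B3LYP-D3(BJ)/def2-SVP, with a margin of 0.6 kcal/mol, as far as that span reaches from the median; the margin tells how well the one level can stand in for the other in this class, not how accurate either is. For this step the rule yields -34.9 kcal/mol plus 5.4 kcal/mol, that is -29.5 kcal/mol; at B3LYP-D3(BJ)/def2-SVP the calculation gives -28.7 kcal/mol, 0.8 kcal/mol away, outside the margin.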